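`COc1c[cH:8][nH:3]n1`

Three atoms make up the ring in which everything happens: N3, C8 and the hydrogen H8 that moves between them. In the reactant `COc1c[cH:8][nH:3]n1` the two heavy atoms are neighbours in a five-membered ring that also carries a methoxy group. C8 holds H8, and N3 already holds a hydrogen of its own.

What must change is read from the product `COC1=N[NH2+:3][C-:8]=C1`. The C8-H8 bond breaks. The N3-H8 bond forms. As drawn, N3 then bears two hydrogens and a positive formal charge, and C8 bears no hydrogen and a negative formal charge. The hydrogen shifts from one atom to its direct neighbour, so the ring of reacting atoms has three members.

Several things are open. How high is the barrier for such a shift? Where on the path does the transition state lie? How do the two bonds to H8 stand against each other there? And where do the atoms stand near the product end?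

Two conventions come before any answer. On the bonds, by bond order is meant the Wiberg bond order in the IAO basis. On the energies, what follows is electronic energy at B3LYP-D3(BJ)/def2-SVP in the gas phase wherever nothing else is named, with each barrier counted from the minimum at the reactant end of the path.

Does the path hold any resting place between the two ends? According to the calculation, the path has a single stage.

Now to the top of the path, where H8 sits between its two partners. The thing to look at is the pair of distances from H8 and the bond order that goes with each. The calculation finds that at 56% of the stretch of the path in which the bonds change the electronic energy at B3LYP-D3(BJ)/def2-SVP in the gas phase is 87.1 kcal/mol above the minimum at the reactant end of the path, with N3-H8 at 1.21 Å (bond order 0.49), C8-H8 at 1.40 Å (0.37).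

Is this point the transition state? The calculation places it: the transition state comes at 56% of the stretch of the path in which the bonds change. As for its character, judged by how far the bond changes have come, the transition state is central.

How do the two bonds to H8 compare at that point? Here C8-H8 and N3-H8 are about equally far along at the transition state. Each bond also has a midpoint of its own on the path. For the bond to carbon, C8-H8 is half changed at 48% of the stretch of the path in which the bonds change. For the bond to nitrogen, N3-H8 is half changed at 52% of that stretch.

How high is the barrier, then? For the path itself the calculation gives an 87.1 kcal/mol barrier in electronic energy above the minimum at the reactant end of the path at B3LYP-D3(BJ)/def2-SVP in the gas phase. With the second functional on the same geometries it gives an 83.9 kcal/mol barrier in electronic energy above the minimum at the reactant end of the path at ωB97M-V/def2-TZVP//B3LYP-D3(BJ)/def2-SVP in the gas phase.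

One question remains, that of the product end. What to look at now is the distance from H8 to C8, what remains of that bond order, and the energy that goes with them. The calculation finds that at 92% of the stretch of the path in which the bonds change the electronic energy at B3LYP-D3(BJ)/def2-SVP in the gas phase is 76.8 kcal/mol above the minimum at the reactant end of the path, with N3-H8 at 1.05 Å (bond order 0.80), C8-H8 at 1.74 Å (0.07).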